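Every bond stays in place through this step, and every atom keeps its neighbours at both ends. Start and end share a single drawing: `[CH2:4]1[CH2:6][C@H:1]([CH2:3][CH2:7][C@H:2]1[C@H:8](NC(=O)c1ccc(Cl)cc1)CC)[c:5]1cccnc1OC`. I read the ring first. C2, C4, C6, C1, C3 and C7 close a ring of carbons, and that ring, C2-C4-C6-C1-C3-C7, is the moving part. What happens here is a cyclohexane ring passing out of its chair. I keep that in view while I read the rest. The energies and geometries come from OrbMol v2 (a neural network potential). C2 carries C8. C8 holds an ethyl group, a hydrogen and an amide nitrogen. That nitrogen leads through a carbonyl to a chlorophenyl ring. C1 carries C5, which belongs to a pyridine ring with a methoxy group on the carbon next to C5. Those groups ride along on the ring. In the chair, C8 on C2 is axial and C5 on C1 is equatorial. Whether this chair is the lower of the two was not computed. The two minima are a chair and a boat-like form. I set all this beside a forecast made from the drawing and the motion alone.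

The forecaster took the bare cyclohexane ring as a yardstick and then corrected it for this substitution pattern. The main correction was strain already present at the start, with C8 pressing against ring hydrogens across the ring, though it could turn its own hydrogen inward to soften that. The forecaster reasoned that a boat-like form could hold both C8 and the pyridine ring in outer sites, which released most of that strain and put the end clearly under the parent value. The barrier was thought to gain less, for the transition region kept eclipsing along the C4-C6 or C3-C7 segment and had shed only part of the strain. The amide and chlorophenyl group were judged remote followers, though a folded start in the gas phase might keep some dispersion contact and offset the relief a little. The methoxy group was taken as a spectator.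

Now I turn to the calculation. How tall is the climb? Energies are gas-phase electronic energy, measured from the starting minimum. The ring has to cross a 10.6 kcal/mol barrier. The barrier is that of a single starting conformer. I hold that against the forecast. The guess for the barrier, 9.5 kcal/mol, came out 1.1 kcal/mol too low. Where does the step stop? The step ends 7.3 kcal/mol above its start. The guess of 4.0 kcal/mol for end minus start lay 3.3 kcal/mol too low. I check the ring's shape along the path. The ring's puckering amplitude reads 0.57 Å in the transition structure, against 0.58 Å in the chair and 0.69 Å in the boat-like form. The other chair lies beyond this step and was left out. I also read off a barrier of 3.3 kcal/mol for the way back. Last, I note where these energies come from. The potential was trained to match ωB97M-V/def2-TZVPD.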